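The two partners can be read directly from the drawing. `[CH:9]#[N+:4][NH-:5]` is a chain of three atoms: its terminal carbon C9 carries one hydrogen and is triply bonded to the central, positively charged N4, and the other terminus, N5, bears one hydrogen and the negative formal charge. In `C[C:1](CO)=[CH2:7]` the double bond joins two different carbons. C1 bears a methyl group and a hydroxymethyl group and has no hydrogen, while C7 is a bare methylene end. The hydroxyl group sits on the carbon next to C1 and takes no part in the bonds that change.

Two new bonds must join the termini of the chain to the alkene carbons, and C1-C7 drops to a single bond in the same step. The termini can meet the alkene in two ways. On the path named substituted carbon at nitrogen, C9-C7 and N5-C1 form, which gives `C[C@:1]1(CO)[CH2:7][CH:9]=[N:4][NH:5]1`. On the path named substituted carbon at carbon, C9-C1 and N5-C7 form, which gives `C[C@:1]1(CO)[CH:9]=[N:4][NH:5][CH2:7]1`. Both products are rings of five atoms with a double bond between C9 and N4 and a hydrogen on N5. In each ring C7 is a neighbour of C1, and the other ring neighbour of C1 is N5 in one product and C9 in the other.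

The forecaster reasoned from frontier orbitals and from the substituents on C1. The forecaster reasoned that the two alkyl substituents would make the alkene electron-rich and would place its larger frontier coefficient on C7. It reasoned that the chain would carry its larger coefficient on C9, and that the best overlap would pair C9 with C7 and N5 with C1. The forecaster argued that a bond from C9 to the open methylene end should form freely. It reasoned that the other pairing would push C9 onto C1 and would make the two substituents there rub against the carbon end of the chain. Both arguments were expected to point the same way. The forecaster expected that the substituted carbon at nitrogen path would have the lower barrier. The forecaster also guessed a size for the gap between the two barriers.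

The level is ωB97M-V/def2-TZVP//B3LYP-D3(BJ)/def2-SVP in the gas phase and the energies are given in electronic energy, unless something else is named; a barrier is counted from the separated molecules. The blind forecast that the substituted carbon at nitrogen path would have the lower barrier holds: the barrier in electronic energy above the separated molecules at ωB97M-V/def2-TZVP//B3LYP-D3(BJ)/def2-SVP in the gas phase on the substituted carbon at carbon path, 10.0 kcal/mol, is higher than that on the substituted carbon at nitrogen path, 5.4 kcal/mol. Concerning the margin, the blind forecast of 2.5 kcal/mol for the gap by which the substituted carbon at nitrogen path would lie below the other, both barriers taken in electronic energy above the separated molecules at ωB97M-V/def2-TZVP//B3LYP-D3(BJ)/def2-SVP in the gas phase, came out 2.1 kcal/mol too small.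

Each transition state has its reacting atoms in a ring of five atoms. The optimised structures show lengths of 2.15 Å for C9-C7 and 2.73 Å for N5-C1 at the transition state of the substituted carbon at nitrogen path, and next to them lengths of 2.30 Å for C9-C1 and 2.40 Å for N5-C7 at the transition state of the substituted carbon at carbon path. Set side by side, the barrier in electronic energy above the separated molecules at ωB97M-V/def2-TZVP//B3LYP-D3(BJ)/def2-SVP in the gas phase of the substituted carbon at carbon path lies 4.6 kcal/mol above that of the substituted carbon at nitrogen path. The substituted carbon at nitrogen path is favoured over the substituted carbon at carbon path, of the paths computed.

What sets the two saddle points apart? By bond order is meant the Wiberg bond order in the IAO basis, at B3LYP-D3(BJ)/def2-SVP. How far have the two forming bonds come at each saddle point? The mean share of their change in bond order that the two forming bonds have made at the transition state of the substituted carbon at nitrogen path, 24%, and that at the transition state of the substituted carbon at carbon path, 25%, are about the same. On the position along the path, the transition state is early in both paths. How evenly is that progress shared between the two bonds? The synchronicity at the transition state of the substituted carbon at carbon path, 0.95, is larger than that at the transition state of the substituted carbon at nitrogen path, 0.67. Within the pair C9-C7 and N5-C1, C9-C7 is further along than N5-C1 at the transition state of the substituted carbon at nitrogen path.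

Beyond the saddle points lie the two ring products, and for these the reaction energy in electronic energy between the separate, relaxed molecules of the two sides at ωB97M-V/def2-TZVP//B3LYP-D3(BJ)/def2-SVP in the gas phase on the substituted carbon at nitrogen path, -70.5 kcal/mol, is lower than that on the substituted carbon at carbon path, -67.0 kcal/mol. The saddle points can also be read at the level used for the geometries, and there the barrier in electronic energy above the separated molecules at B3LYP-D3(BJ)/def2-SVP in the gas phase on the substituted carbon at nitrogen path, -0.9 kcal/mol, is lower than that on the substituted carbon at carbon path, 6.9 kcal/mol.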